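`C/[N+:2]([CH2-:1])=[CH:5]\C#N.CO/[CH:3]=[CH:7]/C`

Student: How far does the computed barrier of this cycloaddition depend on the level at which it is evaluated?

Tutor: Let us begin with the bonds. C5-C3 forms and C1-C7 forms, and these two new bonds join `C/[N+:2]([CH2-:1])=[CH:5]\C#N` to `CO/[CH:3]=[CH:7]/C`. In the first molecule N2 carries the formal positive charge and the methylene carbon C1 the formal negative one, while C5 holds the cyano group. In the second molecule C3 bears the methoxy group and C7 a methyl group. The alkene bond C3-C7 drops to a single bond, and so does the N2-C5 double bond. C1, N2, C5, C3 and C7 are then linked in a circle, so a five-membered ring closes, and the product is `CO[C@@H:3]1[C@@H:5](C#N)[N:2](C)[CH2:1][C@H:7]1C`. The saddle point found for this step has the endo shape. Endo and exo go by the alkene's methyl group here, and not by its ether group.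

Now we need energies, and with them a convention: the level is B3LYP-D3(BJ)/def2-SVP in the gas phase and the energies are given in electronic energy, unless something else is named; a barrier is counted from the separated molecules. The saddle point and the minima on both sides were optimised there, and every other level is a single point on those structures.

How high is the climb at the geometry's own level, and what is released? The calculation finds a barrier in electronic energy above the separated molecules at B3LYP-D3(BJ)/def2-SVP in the gas phase that comes to 1.0 kcal/mol. Beside it stands a reaction energy in electronic energy between the separate, relaxed molecules of the two sides at B3LYP-D3(BJ)/def2-SVP in the gas phase that comes to -53.5 kcal/mol.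

What happens when the same method is paired with the other basis set? For this saddle point, in electronic energy in the gas phase, the change from B3LYP-D3(BJ)/def2-SVP to B3LYP-D3(BJ)/def2-TZVP//B3LYP-D3(BJ)/def2-SVP raises the barrier, counted from the separated molecules, by 3.1 kcal/mol. The reaction energy is then a reaction energy in electronic energy between the separate, relaxed molecules of the two sides at B3LYP-D3(BJ)/def2-TZVP//B3LYP-D3(BJ)/def2-SVP in the gas phase that comes to -47.8 kcal/mol.

Next, keeping the basis set of the optimisation: in electronic energy in the gas phase, the change from B3LYP-D3(BJ)/def2-SVP to PBE0-D3(BJ)/def2-SVP//B3LYP-D3(BJ)/def2-SVP moves the barrier, counted from the separated molecules, by 1.0 kcal/mol, which counts as about the same. Its companion is a reaction energy in electronic energy between the separate, relaxed molecules of the two sides at PBE0-D3(BJ)/def2-SVP//B3LYP-D3(BJ)/def2-SVP in the gas phase that comes to -62.9 kcal/mol.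

Two levels remain. For one of them, in electronic energy in the gas phase, the change from B3LYP-D3(BJ)/def2-SVP to M06-2X/def2-TZVP//B3LYP-D3(BJ)/def2-SVP raises the barrier, counted from the separated molecules, by 4.2 kcal/mol, and the single points yield a reaction energy in electronic energy between the separate, relaxed molecules of the two sides at M06-2X/def2-TZVP//B3LYP-D3(BJ)/def2-SVP in the gas phase that comes to -56.5 kcal/mol. For the other, in electronic energy in the gas phase, the change from B3LYP-D3(BJ)/def2-SVP to ωB97X-D/def2-TZVP//B3LYP-D3(BJ)/def2-SVP raises the barrier, counted from the separated molecules, by 4.7 kcal/mol, and here we have a reaction energy in electronic energy between the separate, relaxed molecules of the two sides at ωB97X-D/def2-TZVP//B3LYP-D3(BJ)/def2-SVP in the gas phase that comes to -58.9 kcal/mol.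

You asked for the barriers side by side, and here they are: keeping the structures of the saddle point and of the minima on both sides as B3LYP-D3(BJ)/def2-SVP gave them, the barrier in electronic energy above the separated molecules in the gas phase is 1.0 kcal/mol at B3LYP-D3(BJ)/def2-SVP, 4.1 kcal/mol at B3LYP-D3(BJ)/def2-TZVP, 5.1 kcal/mol at M06-2X/def2-TZVP, 0.0 kcal/mol at PBE0-D3(BJ)/def2-SVP and 5.6 kcal/mol at ωB97X-D/def2-TZVP.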